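`C[N-:9][N+:3]#[C:2]c1c(F)c(F)c(F)c(F)c1F.C1C[C:1](=[O:5])C1`

The ring in which the bonds change at the saddle point of this step has five members, C1, O5, C2, N3 and N9, and its atoms come from the two molecules of `C[N-:9][N+:3]#[C:2]c1c(F)c(F)c(F)c(F)c1F.C1C[C:1](=[O:5])C1>>C[N:9]1[N:3]=[C:2](c2c(F)c(F)c(F)c(F)c2F)[O:5][C:1]12CCC2`. As drawn, from left to right, this step is a 1,3-dipolar cycloaddition of a nitrile imine to a carbonyl group.

The molecule `C[N-:9][N+:3]#[C:2]c1c(F)c(F)c(F)c(F)c1F` holds three of these atoms in an open chain: C2 is triply bonded to N3, and N3 is singly bonded to N9. N3 carries the formal positive charge and N9 the formal negative charge. A methyl group stands on N9, N3 bears no substituent, and C2 bears a pentafluorophenyl group, joined through the one ring carbon that has no fluorine. The other molecule, `[O:5]=[C:1]1CCC1`, is cyclobutanone: its carbonyl carbon C1 lies in a four-membered ring, with a methylene group on either side, and is doubly bonded to O5.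

The two molecules are joined at both ends of the chain: C2-O5 forms and N9-C1 forms, and the two new bonds close a ring through N3. O5-C1 drops to a single bond, and C2-N3, triple in the drawn reactant, is a double bond in the product `C[N:9]1[N:3]=[C:2](c2c(F)c(F)c(F)c(F)c2F)[O:5][C:1]12CCC2`, where neither nitrogen carries a formal charge. C1 now bears O5, N9 and the two methylene groups, and it is the spiro carbon shared by the new ring and the four-membered ring. C2 bears O5, N3 and the pentafluorophenyl group, and N9 bears its methyl group, N3 and C1.

Harmonic frequencies, geometries and energies all come from B3LYP-D3(BJ)/def2-SVP; ideal gases, 1 atm each, 298.15 K; both barriers are heights above the separated molecules; throughout this class two molecules meet at the saddle point. A free energy of activation holds more than the electronic barrier: the changes in zero-point energy and thermal enthalpy, and the entropy change times minus the temperature. This step's correction, +15.1 kcal/mol, is the barrier in free energy, 20.0 kcal/mol, less the electronic barrier, 4.9 kcal/mol. Two molecules become one unit at the saddle point, so free motion turns into vibration: the entropy term alone comes to +14.3 kcal/mol. The class is counted over 60 steps: their median correction is +13.8 kcal/mol, and four in five of them fall between +12.8 kcal/mol and +15.1 kcal/mol; the step told here lies at the upper end of that range. Expect a further step's barrier in free energy to be its electronic barrier plus 13.8 kcal/mol, with a margin of 1.3 kcal/mol, as in at least four of five counted steps of the class. 4.9 kcal/mol plus 13.8 kcal/mol makes 18.7 kcal/mol; computed: 20.0 kcal/mol; the gap, 1.3 kcal/mol, lies inside the margin.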